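`CC[C:5](=[O:4])[N:7](C)[SiH:6](C)C>>CC/[C:5]([O:4][SiH:6](C)C)=[N:7]\C`

`C[N:7]([CH:5]=[O:4])[SiH:6](C)C>>C/[N:7]=[CH:5]/[O:4][SiH:6](C)C`

The two reactions drawn here belong to one class: read from left to right, each is a 1,3-shift of a silyl group from nitrogen to oxygen.

The single change between the two structures lies on C5: the ethyl member carries an ethyl group there, and the hydrogen member carries a hydrogen atom. In each reactant, C5 is the carbonyl carbon, double-bonded to O4 and single-bonded to N7. N7 bears a methyl group and a dimethylsilyl group, attached through Si6. The ethyl member thus starts from a propanamide and the hydrogen member from a formamide. In both reactions the Si6-O4 bond forms and the Si6-N7 bond breaks, while N7-C5 rises to a double bond and C5-O4 drops to a single bond. The varied group is attached directly to C5, the atom shared by these last two bonds, and stands next to O4 and N7, between which Si6 passes. Each product is a silyl imidate.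

Gaps of 1.0 kcal/mol or less are left uncalled; each structure is the one optimised in the gas phase, with the solvent model added by a single-point calculation; a barrier means, for both members, the height above the reactant at its lowest located minimum; all barriers here are electronic energies from one level, B3LYP-D3(BJ)/def2-SVP.

In the gas phase, the ethyl member has a barrier of 17.5 kcal/mol and the hydrogen member one of 20.0 kcal/mol; between the two lies a gap of 2.5 kcal/mol, the ethyl member being the lower.

The ethyl member's barrier stands at 17.3 kcal/mol and the hydrogen member's at 19.9 kcal/mol in a conductor-like polarizable continuum model of toluene; between the two lies a gap of 2.6 kcal/mol, the ethyl member being the lower.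

The change from the gas phase to the conductor-like model of toluene moves the ethyl member's barrier by -0.2 kcal/mol and the hydrogen member's by -0.1 kcal/mol: the gap (the hydrogen member's barrier less the ethyl member's) goes from +2.5 kcal/mol to +2.6 kcal/mol and so moves by 0.1 kcal/mol.

With 244 pairs of 171 reactions of this class counted, the same change of medium moves a barrier by 0.4 kcal/mol in the median and a pair's gap by 0.1 kcal/mol, sizes without sign; eight of ten gaps move by 0.3 kcal/mol or less; among the 162 pairs with a called gap in the gas phase the order is the same in the conductor-like model of toluene for 155, the other way round for none and too close to call for 7; this pair is one of those counted.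

Where a further pair of the class comes in, take the gap in the gas phase as the estimate of the gap in the conductor-like model of toluene, usually to within 0.3 kcal/mol; a barrier by itself moves by 0.4 kcal/mol in the median, at least twice as far as a gap (0.1 kcal/mol); these numbers are on the change of medium alone, not on how true the continuum model is.

The gap of this pair moves by 0.1 kcal/mol, which lies within the 0.3 kcal/mol that covers eight cases of ten; the ethyl member has the lower barrier in the gas phase and in the conductor-like model of toluene alike: the order holds.

How often such an estimate holds was counted on some computed cases of the class; for further cases it may hold less often.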